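Which bonds have to be made and broken in `CC(=O)[C:8]#[N+:3][S-:1].C/[N:5]=[CH:9]/CCC#N>>CC(=O)[C:8]1=[N:3][S:1][C@H:9](CCC#N)[N:5]1C`, and what is each molecule on the two sides?

As drawn, from left to right, this step is a 1,3-dipolar cycloaddition of a nitrile sulfide to an imine.

Two bonds have to be made: C8-N5 and S1-C9. No bond breaks outright. C8-N3 drops from a triple to a double bond, and N5-C9 drops to a single bond.

Take the left side molecule by molecule. The nitrile sulfide `CC(=O)[C:8]#[N+:3][S-:1]` is built on a chain of three atoms, C8, N3 and S1, drawn with a formal positive charge on N3 and a formal negative charge on S1. An acetyl group stands on C8. The imine `C/[N:5]=[CH:9]/CCC#N` has its double bond between N5 and C9. A methyl group stands on N5, and C9 bears one hydrogen and a chain of two methylene groups ending in a cyano group.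

On the right stands one molecule, `CC(=O)[C:8]1=[N:3][S:1][C@H:9](CCC#N)[N:5]1C`, drawn with no formal charges. The ring in it has five members. S1, the end of the chain on the left, is a ring atom on the right, bonded to C9. N5, doubly bonded to C9 on the left, holds three single bonds on the right. C9 carries four different groups in the product and is drawn with a defined configuration.

A reaction energy here is the product side's energy less the reactant side's, taken between the separate, relaxed molecules of the two sides; the level is B3LYP-D3(BJ)/def2-SVP in the gas phase, for geometries and harmonic frequencies too; in this class two molecules become one; 298.15 K, every species an ideal gas at 1 atm. For this step the calculation gives a reaction energy of -46.3 kcal/mol in electronic energy and of -28.8 kcal/mol in free energy: its correction is +17.5 kcal/mol. The entropy term alone comes to +14.6 kcal/mol: the product is one molecule where two moved and turned freely, and that motion is now vibration; the rest of the correction, +2.9 kcal/mol, is zero-point energy and thermal enthalpy. Over 22,021 computed steps of every class in which two molecules become one (up to 28 non-hydrogen atoms), around a median of +18.1 kcal/mol, four in five of the corrections lie from +16.1 kcal/mol to +19.7 kcal/mol; a step of an unknown class can go by this: add 18.1 kcal/mol to its electronic reaction energy, give or take 2.0 kcal/mol. That count is mostly of cycloadditions, though, and a whole class of any kind can lie outside its margin, often at about 15 kcal/mol. Counting this class alone, 69 steps give a median correction of +17.5 kcal/mol, four in five between +15.9 kcal/mol and +18.8 kcal/mol; this step's own correction lies inside that range. For a further step of the class: add 17.5 kcal/mol to its electronic reaction energy to obtain the one in free energy; margin 1.6 kcal/mol, that range's farthest reach from its median; it is the correction's spread that the margin measures: how accurate the reaction energy is at this level is another matter. The coarser rule, worked on this step, gives -28.2 kcal/mol where the calculation has -28.8 kcal/mol: 0.6 kcal/mol apart, inside the coarser rule's margin of 2.0 kcal/mol. The class's rule on this step: -46.3 kcal/mol plus 17.5 kcal/mol gives -28.8 kcal/mol, which is the computed value to the tenth; of the two the class's rule lands nearer.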